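In `C[C:7]1=[C:2](c2ccc(F)cc2)[N:4](C)[C:6](=[O:9])[C:1]1=O>>C[C:7](/[C:2](c1ccc(F)cc1)=[N:4]/C)=[C:1]=O.[C-:6]#[O+:9]` the two bonds that have to be broken are N4-C6 and C6-C1, the two links between C6 and the rest of the ring. The step drawn here, read from left to right, is a loss of carbon monoxide from a pyrrole-2,3-dione to an imidoylketene.

The reactant `C[C:7]1=[C:2](c2ccc(F)cc2)[N:4](C)[C:6](=[O:9])[C:1]1=O` is a five-membered ring, and a walk round it runs C1, C7, C2, N4, C6 and back to C1. C1 and C6 are neighbouring carbonyl carbons: O9 stands on C6, and an unlabelled oxygen stands on C1. C7 and C2 are joined by the ring's carbon-carbon double bond. C7 carries a methyl group, C2 carries a phenyl ring with fluorine in the para position, and N4 carries a second methyl group. C6 has three neighbours in the reactant: N4, C1 and O9.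

Once N4-C6 and C6-C1 are broken, O9 is the one neighbour left to C6, and this pair of atoms departs as carbon monoxide, `[C-:6]#[O+:9]`, drawn with a negative charge on C6 and a positive charge on O9. C6-O9 goes from the double bond of the reactant to the triple bond of that small molecule. The remaining atoms stay in one piece as the open chain `C/[N:4]=[C:2](/[C:7](C)=[C:1]=O)c1ccc(F)cc1`, and the five-membered ring is gone. Three bonds in this chain are redrawn. N4-C2 rises to a double bond, so that N4, now bonded to its methyl group and to C2 alone, is an imine nitrogen. C7-C2 drops to a single bond. C1-C7 rises to a double bond, so that C1, with its oxygen and C7 as its two neighbours, is the central carbon of a ketene unit. The substituents stay on their atoms: the methyl group on C7 now stands next to the ketene carbon C1, the fluorophenyl ring stands on the imine carbon C2, and the methyl group on N4 stands on the imine nitrogen. The step forms no bond between atoms that were apart in the reactant; one molecule gives two, and every atom of the reactant reappears in them.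

Energies are electronic, at B3LYP-D3(BJ)/def2-SVP in the gas phase, counted from the minimum at the reactant end of the path; how far a bond has come means the share made of its change in Wiberg bond order between the path's two ends. 50.6 kcal/mol up to the saddle point, +41.8 kcal/mol from end to end of the path. At the saddle point N4-C6 measures 2.11 Å (bond order 0.31) and C6-C1 measures 2.29 Å (bond order 0.23). The 49 steps of its class, computed alike, have a median of 75% for how far the two breaking bonds have come at the saddle point, and eight of ten lie between 71% and 78%; here it is 74% on the mean: this step lies inside that span. Of these steps the half with a reaction energy of +39.7 kcal/mol or under has its saddle points at a median of 73%, the other half at 75%: in this class the bonds have come less far at the saddle points of the less uphill steps; this step is of the more uphill half. Its class beside two others computed alike, in the order of their median reaction energies; each gives that median and the median of how far the bonds have come at the saddle points: a 1,3-dipolar cycloaddition of an azomethine ylide to an alkene, 258 steps: -43.0 kcal/mol, 27%; a six-electron ring closure of a dienylketene to a cyclohexa-2,4-dienone, 94 steps: -28.2 kcal/mol, 28%; this step's class, 49 steps: +39.7 kcal/mol, 75%. Within 4 points of the median of this step's class: there lie eight of ten or more of its steps, and so much a next step of the class has to allow for; less far the less uphill that next step is. On the same geometries the more reliable ωB97M-V/def2-TZVP gives this step a reaction energy of +32.6 kcal/mol. At ωB97M-V/def2-TZVP the median reaction energy for this step's class would be about +31 kcal/mol in place of +39.7 kcal/mol. At ωB97M-V/def2-TZVP the median reaction energy for the 1,3-dipolar cycloaddition of an azomethine ylide to an alkene would be about -52 kcal/mol in place of -43.0 kcal/mol.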